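On seeing `N[c:1]1[cH:2][n:5][cH:7][n:9][c:3]1O` set beside `N[C:1]12[CH:2]=[N:5][CH:7]3[N:9]1[C:3]32O`, the forecaster thought of a flat six-membered ring that would have to collapse into a cage. The drawn structures allow this much to be read directly. In the reactant, C1 carries the amino group and C3 the hydroxyl group, and the ring runs through C1, C2, N5, C7, N9 and C3. In the product, two bonds have been added across that ring: C3-C7 forms and C1-N9 forms. The labelled reaction is `N[c:1]1[cH:2][n:5][cH:7][n:9][c:3]1O>>N[C:1]12[N:9]3[CH:7]([N:5]=[CH:2]1)[C:3]32O`. No atom leaves, and no formal charge is drawn on either side.

The forecaster reasoned that the whole cost would lie in giving up the cyclic conjugation of the ring and in building two fused three-membered rings. It thought that the amino and hydroxyl groups would do little to ease this, and that the ring nitrogens would reduce the cost only slightly. The forecaster judged that the outcome should be very endothermic, so the barrier was expected to be very large. From the same premise the forecaster inferred that the transition state should lie toward the caged product, with both new bonds expected to be substantially formed there. The bond to nitrogen was expected to be somewhat further along than the carbon-carbon bond, and the forecaster assumed that both distances would fall close to one another.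

The geometry of the saddle point comes first. The stationary point is characterised by a single imaginary frequency of 520i cm-1. For the carbon-carbon contact the optimised structure has a C3-C7 distance of 1.63 Å at the transition state, which may be set beside a C3-C7 distance of 1.50 Å at the product end of the path. On this distance, the blind forecast of 2.12 Å for C3-C7 at the transition state is 0.49 Å longer than the calculated value. The carbon-nitrogen contact is the other one to be examined, and there the same structure shows a C1-N9 distance of 2.28 Å, against a C1-N9 distance of 1.57 Å at the product end of the path. The blind forecast of 2.02 Å for C1-N9 at the transition state is 0.26 Å shorter than the calculated value.

Distances alone do not say what share of its change each bond has made, and for that a bond-order analysis is needed; by bond order is meant the Wiberg bond order in the IAO basis, by charge the IAO charge, at B3LYP-D3(BJ)/def2-SVP. In these terms the bond order of C3-C7 at the transition state, 0.66, is larger than that of C1-N9, 0.24. Expressed as progress, C3-C7 has made 73% of its change in bond order at the transition state, while C1-N9 has made 28% of its change in bond order. The blind forecast that the bond to nitrogen would be further along does not hold: the carbon-carbon bond leads, and the two distances lie further apart than was assumed. The motion along the reaction coordinate is divided in the same sense: C3-C7 makes up 80% of the stretching of the two forming bonds in the imaginary mode. As regards the course of the whole path, along the path C3-C7 changes before C1-N9, and along the path the bonds change in one stage. The analysis also assigns a synchronicity of 0.56 at the transition state. The ring bonds that are retained take part as well, the calculation finding C3-N9 with a bond order of 1.28 at the transition state and C3-C1 with a bond order of 0.88. Averaged over the pair of new bonds, the two forming bonds have made 51% of their change in bond order on average. With respect to the position of the saddle point along the path, the blind forecast that the transition state would be late does not hold: this is a central transition state.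

The energies remain. A convention has to be fixed for them: barriers are counted from the minimum at the reactant end of the path; unless something else is named they are given in electronic energy, in the gas phase, at ωB97M-V/def2-TZVP//B3LYP-D3(BJ)/def2-SVP. The caged isomer is reached with a reaction energy of 73.5 kcal/mol in electronic energy between the minima at the two ends of the path at ωB97M-V/def2-TZVP//B3LYP-D3(BJ)/def2-SVP in the gas phase. The saddle point itself corresponds to a 93.5 kcal/mol barrier in electronic energy above the minimum at the reactant end of the path at ωB97M-V/def2-TZVP//B3LYP-D3(BJ)/def2-SVP in the gas phase. As to the height of that climb, the blind forecast of 88.0 kcal/mol for the barrier in electronic energy above the minimum at the reactant end of the path at ωB97M-V/def2-TZVP//B3LYP-D3(BJ)/def2-SVP in the gas phase lies 5.5 kcal/mol under the calculated value.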